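`C/[CH:3]=[CH:10]\CO.Clc1ccc([C:2](=[O:6])[O:7][OH:8])cc1`

Start with what is on the page. C3 of the alkene carries a methyl group and C10 carries a hydroxymethyl group, with one hydrogen on each of the two carbons. The peracid has a para-chlorophenyl ring on its carbonyl carbon C2; O6 is the carbonyl oxygen, O7 joins C2 to O8, and O8 carries H8. The reaction as drawn is `C/[CH:3]=[CH:10]\CO.Clc1ccc([C:2](=[O:6])[O:7][OH:8])cc1>>C[C@H:3]1[C@@H:10](CO)[O:8]1.Clc1ccc([C:2]([OH:6])=[O:7])cc1`. As drawn, from left to right, this step is an epoxidation of an alkene by a peracid (the Prilezhaev reaction). Three bonds form and two break: C3-O8, C10-O8 and H8-O6 form, while O8-H8 and O8-O7 break. O8 ends up joined to both C3 and C10, and H8 ends up on O6.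

From these structures one would expect all of this to happen in a single event through one transition state, with no intermediate. The forecaster reasoned that C10-O8 would change before H8-O6. It thought the proton would move to O6 once cleavage of O8-O7 was advanced. The forecaster pictured long forming carbon-oxygen bonds at the transition state and a partly stretched O8-O7 bond. It concluded that the transition state would be early. The forecaster reasoned that the hydroxymethyl group could hold on to the peracid in the complex of the two partners and raise the barrier somewhat. It thought that the chlorine would make O8 a better electrophile and lower the barrier modestly. The forecaster judged the height of the barrier from similar oxygen transfers.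

Now for the calculation. Energies are given in electronic energy at B3LYP-D3(BJ)/def2-SVP in the gas phase and a barrier is counted from the complex of the two partners, unless something else is named. The charges are IAO charges and the bond orders are of Wiberg's kind, in the IAO basis. The atom to watch is O8, with its bonds to C3, C10, H8 and O7. In the calculation, 5% of the way along the stretch of the path in which the bonds change, the electronic energy at B3LYP-D3(BJ)/def2-SVP in the gas phase lies 8.7 kcal/mol above the complex of the two partners; C3-O8 measures 2.44 Å (bond order 0.06), C10-O8 measures 2.44 Å (0.06), H8-O6 measures 1.71 Å (0.11), O8-H8 measures 1.00 Å (0.73), O8-O7 measures 1.51 Å (0.88).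

Where does the transition state lie? 38% of the stretch of the path in which the bonds change lies before the transition state. The blind forecast that the transition state would be early holds: the several forming and breaking bonds have made 26% of their change in bond order at the transition state, on average: by that measure (under 40% early, over 60% late) it is early; where it lies on the way, in per cent of the stretch, is another measure. As for the overall shape, the blind forecast that the path would run in one stage holds: the path has a single stage.

Do the bonds change together or one after the other? Along the path C10-O8 and C3-O8 change together, and along the path O8-O7 changes before H8-O6. The blind forecast that C10-O8 would change before H8-O6 along the path has the numbers leaning in its favour: they put C10-O8 ahead, though not by enough on every measure for a firm call.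

The calculation puts the climb at a barrier of 23.8 kcal/mol above the complex of the two partners, in electronic energy at ωB97M-V/def2-TZVP//B3LYP-D3(BJ)/def2-SVP in the gas phase. The path's own figure is a barrier of 15.5 kcal/mol above the complex of the two partners, in electronic energy at B3LYP-D3(BJ)/def2-SVP in the gas phase. The blind forecast of 17.0 kcal/mol for the barrier in electronic energy above the complex of the two partners at B3LYP-D3(BJ)/def2-SVP in the gas phase turned out 1.5 kcal/mol too high, which counts as a hit.

Next look at O8-O7 and O8-H8 once more. 50% of the way along the stretch of the path in which the bonds change, the electronic energy at B3LYP-D3(BJ)/def2-SVP in the gas phase lies 14.4 kcal/mol above the complex of the two partners; C3-O8 measures 2.03 Å (bond order 0.36), C10-O8 measures 2.02 Å (0.38), H8-O6 measures 1.58 Å (0.19), O8-H8 measures 1.03 Å (0.67), O8-O7 measures 1.92 Å (0.40). At 50% of that stretch the path is not yet at its end: the energy there lies 77.4 kcal/mol above the minimum at the product end of the path. The step has a -63.0 kcal/mol reaction energy between the minima at the two ends of the path, in electronic energy at B3LYP-D3(BJ)/def2-SVP in the gas phase.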